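Let us put the two azides on the board, `C=CN=[N+]=[N-]` and `N#CCN=[N+]=[N-]`, each facing the same alkene, `CC(C)C1=CCCC1`. With labels, the vinyl member reads `C=C[N:3]=[N+:1]=[N-:2].CC(C)[C:9]1=[CH:6]CCC1>>C=C[N:3]1[N:1]=[N:2][C@:9]2(C(C)C)CCC[C@H:6]12` and the cyanomethyl member reads `N#CC[N:3]=[N+:1]=[N-:2].CC(C)[C:9]1=[CH:6]CCC1>>CC(C)[C@@:9]12CCC[C@@H:6]1[N:3](CC#N)[N:1]=[N:2]2`. We look at what sits on the reacting atoms. C9 carries the isopropyl group, C6 carries one hydrogen, and both stand in the five-membered ring of the alkene. N2, the terminal nitrogen, carries no group, and neither does N1 in the middle. N3 carries the group we have changed. In the vinyl member, a carbon of the double bond is joined straight to N3. In the cyanomethyl member a methylene stands on N3, and the cyano group hangs on that methylene. So the one change sits on an atom that gains a bond: N3-C6 forms, N2-C9 forms, and a new ring of five atoms closes across the alkene. In the drawing, N3-N1 drops to a single bond and C6-C9 drops to a single bond.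

What should the change do? The forecaster reasoned that three alkyl substituents would make the alkene the donor toward the azide. It reasoned that the cyano group would withdraw electron density through the methylene and would build no conjugation to sacrifice on bending. The forecaster expected the vinyl group to conjugate with the azide in the reactant. It argued that part of that conjugation would be lost on bending and that the distortion cost would grow. The forecaster concluded that the cyanomethyl member would have the lower barrier and it guessed a figure for the gap.

Here the level is ωB97M-V/def2-TZVP//B3LYP-D3(BJ)/def2-SVP in the gas phase, energies are told in electronic energy and a barrier is measured from the separated molecules, save where something else is named. On the direction, the blind forecast that the cyanomethyl member would have the lower barrier holds: the barrier in electronic energy above the separated molecules at ωB97M-V/def2-TZVP//B3LYP-D3(BJ)/def2-SVP in the gas phase for the cyanomethyl member, 17.4 kcal/mol, is lower than that for the vinyl member, 19.4 kcal/mol. The blind forecast of 1.5 kcal/mol for the gap by which the cyanomethyl member would lie below the other, both barriers taken in electronic energy above the separated molecules at ωB97M-V/def2-TZVP//B3LYP-D3(BJ)/def2-SVP in the gas phase, came out 0.5 kcal/mol too small, which counts as a hit. In the calculation, the barrier in electronic energy above the separated molecules at ωB97M-V/def2-TZVP//B3LYP-D3(BJ)/def2-SVP in the gas phase of the vinyl member lies 2.0 kcal/mol above that of the cyanomethyl member.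

Now we turn to the saddle points. We start at N3, the atom carrying the group, and set N3-C6 beside N2-C9. N3-C6 at the transition state of the vinyl member, 2.22 Å, and N2-C9, 2.19 Å, are about the same, while N3-C6 at the transition state of the cyanomethyl member, 2.24 Å, is longer than N2-C9, 2.19 Å. By bond order is meant the Wiberg bond order in the IAO basis, at B3LYP-D3(BJ)/def2-SVP. Across the pair, the two members are about the same in the N3-C6 distance, the N2-C9 distance, the share of its change in bond order that N3-C6 has made and the share of its change in bond order that N2-C9 has made, all at the transition state. For the place of each saddle point on the path, the transition state is early in both members. Where the step ends, the reaction energy in electronic energy between the separate, relaxed molecules of the two sides at ωB97M-V/def2-TZVP//B3LYP-D3(BJ)/def2-SVP in the gas phase for the cyanomethyl member, -38.8 kcal/mol, and that for the vinyl member, -38.8 kcal/mol, are about the same. A final pair of barriers goes on the board: the barrier in electronic energy above the separated molecules at B3LYP-D3(BJ)/def2-SVP in the gas phase for the cyanomethyl member, 10.4 kcal/mol, is lower than that for the vinyl member, 12.4 kcal/mol.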